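The bonds to be made and broken stand in the reaction `COc1cccc(-c2cc[n:7][c:8]([N:9]=[N+:1]=[N-:2])c2)c1>>COc1cccc(-c2cc[n:7]3[c:8](c2)[n:9][n:1][n:2]3)c1`. The step drawn here, read from left to right, is an azide-tetrazole ring closure. One bond forms, N7-N2, and no bond breaks outright; C8-N9, N9-N1 and N1-N2 change their order. The reactant `COc1cccc(-c2cc[n:7][c:8]([N:9]=[N+:1]=[N-:2])c2)c1` is a pyridine with two substituents. N7 is the ring nitrogen, and C8 is one of its two ring neighbours. C8 carries the azide group through N9, so the azide stands next to the ring nitrogen. The azide chain runs from N9 through N1 to the terminal N2, and it is drawn with a double bond on each side of N1. N1 bears the formal positive charge and N2 the formal negative charge. N7 and C8 carry no hydrogen. The second substituent is a phenyl ring on the pyridine carbon opposite N7, and this phenyl ring bears a methoxy group meta to the bond that joins the two rings. Neither the phenyl ring nor the methoxy group contains a reacting atom. Every atom of the reactant stays in the product, so the two species are isomers. The product `COc1cccc(-c2cc[n:7]3[n:2][n:1][n:9][c:8]3c2)c1` has one new ring, a five-membered ring of N7, C8, N9, N1 and N2, which holds four nitrogens and one carbon and shares N7 and C8 with the six-membered ring. N7 now bears three ring bonds, N2 is bonded to N1 and N7, C8-N9 gains double-bond character, and the drawing carries no formal charges.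

Both barriers are electronic energies in the gas phase, counted from the reactant at its lowest located minimum, on geometries from B3LYP-D3(BJ)/def2-SVP. This step's barrier is 21.1 kcal/mol at B3LYP/def2-SVP and 20.6 kcal/mol at B3LYP-D3(BJ)/def2-SVP: it moves by -0.5 kcal/mol. The class's own record, 355 steps computed alike: a median move of -0.6 kcal/mol, eight of ten from -1.0 kcal/mol to -0.5 kcal/mol: this step lies at the upper edge of that span. Add the class's median to a barrier at B3LYP/def2-SVP: in eight of ten or more of these steps the sum lay within 0.4 kcal/mol of the barrier at B3LYP-D3(BJ)/def2-SVP; on a next step of the class allow for as much. On this step itself 21.1 kcal/mol with the median added gives 20.5 kcal/mol, 0.1 kcal/mol from the 20.6 kcal/mol at B3LYP-D3(BJ)/def2-SVP: within that allowance.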